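`Cl[C:7]([CH:2]=[C:6]=[O:5])=[O:9].C[C:4](CF)=[O:8]>>C[C@:4]1(CF)[O:9][C:7](Cl)=[CH:2][C:6](=[O:5])[O:8]1`

`FC(F)(F)[C:7]([CH:2]=[C:6]=[O:5])=[O:9].C[C:4](CF)=[O:8]>>C[C@@:4]1(CF)[O:9][C:7](C(F)(F)F)=[CH:2][C:6](=[O:5])[O:8]1`

Read from left to right, both reactions drawn here are of one class: each is a [4+2] cycloaddition of an alpha-oxoketene with a carbonyl compound to a 1,3-dioxin-4-one.

What stays the same in the chloro member and the trifluoromethyl member is the ketone partner, which has a methyl and a fluoromethyl group on its carbonyl carbon C4 and the carbonyl oxygen O8. The other molecule is an alpha-oxoketene in both: C6 carries O5 and is double-bonded to C2, and C2 bears one hydrogen and is joined to the acyl carbon C7, which carries O9. Two bonds form, O9-C4 and C6-O8, and none breaks as drawn. C4-O8, O9-C7 and C2-C6 each drop to a single bond, and C7-C2 rises to a double bond. The one change is the group on C7: a chlorine atom in the chloro member, a trifluoromethyl group in the trifluoromethyl member. C7 is in neither new bond, but it is bonded directly to O9, so the group stands on an atom next to one that gains a bond. Each product is a six-membered ring with two ring oxygens. Going round it from C4, the ring runs through O9, C7, C2, C6 and O8 and back to C4. C4 ends up with its methyl and fluoromethyl groups and both ring oxygens, and O5 stays on C6 as a carbonyl oxygen outside the ring.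

Two barriers that lie 1.0 kcal/mol or less apart count as too close to call; both members' barriers are counted from the separated molecules; the energies at both levels rest on the geometries optimised at B3LYP-D3(BJ)/def2-SVP; the barriers are given in electronic energy, in the gas phase. The chloro member's barrier stands at 5.6 kcal/mol and the trifluoromethyl member's at 2.9 kcal/mol at M06-2X/def2-TZVP; the gap is 2.7 kcal/mol, and the lower barrier is the trifluoromethyl member's. At ωB97M-V/def2-TZVP the calculation gives 4.7 kcal/mol for the chloro member and 2.0 kcal/mol for the trifluoromethyl member; the gap is 2.7 kcal/mol, and the lower barrier is the trifluoromethyl member's. Between M06-2X/def2-TZVP and ωB97M-V/def2-TZVP the two barriers move by -0.9 kcal/mol (the chloro member) and -0.9 kcal/mol (the trifluoromethyl member); the gap, the trifluoromethyl member's barrier less the chloro member's, stays at -2.7 kcal/mol: unchanged to the tenth. Across 628 counted pairs of 377 reactions in this class, a single barrier moves by a median of 1.3 kcal/mol, the gap of a pair by a median of 0.3 kcal/mol, signs left aside; eight of ten gaps stay within 0.6 kcal/mol; counted over the 302 pairs whose gap is called at M06-2X/def2-TZVP: the same order at ωB97M-V/def2-TZVP in 245, the other order in none, too close to call in 57; the count takes in this pair too. If a further pair of this class is in question, the estimate of the gap at ωB97M-V/def2-TZVP is the gap at M06-2X/def2-TZVP, to within 0.6 kcal/mol in eight cases of ten; a barrier by itself moves by 1.3 kcal/mol in the median, at least twice as far as a gap (0.3 kcal/mol); these numbers are on the change of level alone, not on how true either level is. Here the gap moves by 0.0 kcal/mol, which is within the allowance of 0.6 kcal/mol; the order of the two holds, with the trifluoromethyl member the lower at M06-2X/def2-TZVP as at ωB97M-V/def2-TZVP.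

How often such an estimate holds was counted on some computed cases of the class; for further cases it may hold less often.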